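What does it cost this aryl radical to bond to its own allyl group? The step as drawn is `c1c(c([c:3]c(c1)OC[CH:1]=[CH2:9])C(=O)C[C@H]1C(NN(C1=O)c1ccc(cc1)Br)=O)O>>c1c(Br)ccc(N2C([C@@H](CC(=O)c3c(O)ccc4[c:3]3[C@H:1](CO4)[CH2:9])C(=O)N2)=O)c1`.

The drawing shows an attack of an aryl radical on an allyl group that closes a five-membered ring.

Start with what the drawing shows. C3 is the radical carbon of the benzene ring. One neighbour of C3 bears the oxygen that carries the allyl group, and the other bears the ketone carbonyl. The hydroxyl group stands on the next ring carbon beyond the ketone. The ketone chain runs through a methylene group to a ring with two carbonyl groups, two linked nitrogens and a bromophenyl group.

One bond forms: C1-C3, from the radical carbon to the inner alkene carbon C1. No bond breaks. C9-C1 drops to a single bond, and C9 becomes a methylene radical centre attached to C1.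

A drawing gives no distances, and two things have to be known about the transition state. How close are C1 and C3 there? The optimised structure has C1-C3 measuring 2.34 Å in the transition structure, set against C1-C3 at 1.53 Å at the path's product end.

Does the alkene bond respond at the transition state, or only on the product side? The three structures have C9-C1 measuring 1.33 Å at the path's reactant end, C9-C1 at 1.34 Å at the saddle and C9-C1 at 1.48 Å at the end of the path.

Geometry says nothing about cost, so energies are needed. On the energies, gas-phase electronic energy is meant, measured from the reactant-side minimum. OrbMol v2 (a neural network potential) supplied coordinates and energies.

How high is the step, then? The closure has a barrier that comes to 1.8 kcal/mol. The path was followed from one starting conformer.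

One question remains: how do the two sides of the step compare? For the step as a whole the calculation returns a reaction energy that comes to -32.7 kcal/mol between the two end minima. The potential stands in for ωB97M-V in def2-TZVPD.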